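At the reactant end of the path stand two molecules, and the step as drawn is `[CH2:5]=[O+:9][O-:8].N#CC1(C#N)CCC([OH:2])CC1>>N#CC1(C#N)CCC([O:2][CH2:5][O:9][OH:8])CC1`.

The step drawn here, read from left to right, is an addition of the O-H bond of a single water or alcohol molecule across a carbonyl oxide, computed in the gas phase.

In `[CH2:5]=[O+:9][O-:8]`, C5 is double-bonded to O9, which bears a positive charge, and O9 is joined to O8, which bears a negative charge. C5 also carries two hydrogens, and O8 carries none. In `N#CC1(C#N)CCC([OH:2])CC1`, the oxygen O2 carries the hydrogen H2. The ring of that molecule has six members, and two cyano groups stand on one ring carbon. The carbon across the ring from them carries the hydroxyl group.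

Reading the two sides against each other, two bonds form, C5-O2 and O8-H2, and one breaks, O2-H2. C5-O9 drops to a single bond. In `N#CC1(C#N)CCC([O:2][CH2:5][O:9][OH:8])CC1`, O2 is joined to C5, C5 to O9 and O9 to O8, and O8 now carries the former H2. No bond of the ring or of the two cyano groups changes as drawn.

For the bonds named here, the charges are IAO charges and the bond orders are of Wiberg's kind, in the IAO basis. As for the energies, what follows is electronic energy at B3LYP-D3(BJ)/def2-SVP in the gas phase, with each barrier counted from the complex of the two partners, wherever nothing else is named.

How far apart stand C5 and O2, and how far O8 and H2, at the opening of the stretch? Once 3% of the stretch of the path in which the bonds change lies behind, the electronic energy at B3LYP-D3(BJ)/def2-SVP in the gas phase has come to 2.4 kcal/mol above the complex of the two partners; C5-O2 measures 2.34 Å (bond order 0.14), O8-H2 measures 1.72 Å (0.13), O2-H2 measures 1.00 Å (0.74).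

Where does the transition state lie? The transition state lies at 30% of the stretch of the path in which the bonds change. Early or late is judged here by the bond orders: on average the three forming and breaking bonds have come 22% of their way at the transition state (early under 40%, late over 60%), which makes it early; the place on the way, in per cent of the stretch, is a second measure.

How high is that point? The calculation finds a barrier of 4.2 kcal/mol in electronic energy above the complex of the two partners at B3LYP-D3(BJ)/def2-SVP in the gas phase. Beside it stands a barrier of 3.6 kcal/mol in electronic energy above the complex of the two partners at ωB97M-V/def2-TZVP//B3LYP-D3(BJ)/def2-SVP in the gas phase.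

Do the bonds change together or one after the other? Along the path O8-H2 and O2-H2 change together.

How do O8-H2 and O2-H2 stand at the saddle point itself? At the transition state, O8-H2 and O2-H2 are about equally far along.

And each bond on its own, over the stretch? C5-O2 reaches half of its change at 43% of the stretch of the path in which the bonds change. O8-H2 reaches half of its change at 44% of that stretch, and O2-H2 reaches half of its change at 45% of that stretch.

What do C5-O2, O8-H2 and O2-H2 look like further down the path? Once 77% of the stretch of the path in which the bonds change lies behind, the electronic energy at B3LYP-D3(BJ)/def2-SVP in the gas phase has come to 25.7 kcal/mol below the complex of the two partners; C5-O2 measures 1.57 Å (bond order 0.85), O8-H2 measures 0.99 Å (0.75), O2-H2 measures 1.66 Å (0.12).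

From the point at 77% of that stretch the energy has 13.1 kcal/mol yet to fall to the minimum at the product end of the path. For the step as drawn, the calculation gives a reaction energy that comes to -38.8 kcal/mol in electronic energy between the minima at the two ends of the path at B3LYP-D3(BJ)/def2-SVP in the gas phase.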